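The bond to be made and the bond to be broken in `C/[N:2]=[C:3](C(F)(F)F)/[CH:9]=[CH:1]\[O:4][SiH:7](C)C>>C[N:2](/[C:3](C(F)(F)F)=[CH:9]\[CH:1]=[O:4])[SiH:7](C)C` are these: N2-Si7 forms and O4-Si7 breaks. As drawn, from left to right, this step is a 1,5-shift of a silyl group from oxygen to nitrogen. The reacting atoms of the reactant form an open chain of five, N2, C3, C9, C1 and O4, drawn with double bonds at N2-C3 and C9-C1. At one end of the chain, N2 is an imine nitrogen carrying a methyl group; at the other, O4 is the oxygen of a silyl enol ether, joined to Si7. Si7 bears one hydrogen and two methyl groups. C3, the imine carbon, carries a trifluoromethyl group, and C9 and C1 each carry one hydrogen. In the product, N2 is an enamine nitrogen bearing Si7, the methyl group and C3 by three single bonds, and O4 is the carbonyl oxygen of an aldehyde at C1. N2-C3 drops to a single bond and C9-C1 drops to a single bond, while C3-C9 rises to a double bond and C1-O4 rises to a double bond. Barriers from the reactant at its lowest located minimum, in electronic energy, in the gas phase, on geometries optimised at B3LYP-D3(BJ)/def2-SVP. This step's barrier is 4.9 kcal/mol at B3LYP-D3(BJ)/def2-SVP and 6.3 kcal/mol at B3LYP-D3(BJ)/def2-TZVP: it moves by +1.4 kcal/mol. Eight of ten of the 64 steps of its class computed alike show a move between +0.7 kcal/mol and +3.0 kcal/mol, with a median of +1.1 kcal/mol: this step lies inside that span. The class moves by +1.1 kcal/mol in the median, by less than its allowance; on a single step the median may help or not; the barrier at B3LYP-D3(BJ)/def2-TZVP of a next step computed alike is estimated by its barrier at B3LYP-D3(BJ)/def2-SVP with the class's median added, give or take 1.9 kcal/mol: in the class itself that held for eight of ten or more of the steps. On this step itself the barrier at B3LYP-D3(BJ)/def2-SVP lies 1.4 kcal/mol from the one at B3LYP-D3(BJ)/def2-TZVP; the median added brings it to 6.0 kcal/mol, 0.3 kcal/mol away: within the allowance. This step is itself among the 64 steps counted.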